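What does the step `Clc1ccc([C@@H:2]2[CH:3]=[CH:7][CH2:9][N:1]=[N:8]2)cc1>>Clc1ccc(/[CH:2]=[CH:3]/[CH:7]=[CH2:9])cc1.[N:1]#[N:8]` do to its bonds, and what stands at the atoms that react? The step drawn here, read from left to right, is a retro-Diels-Alder loss of dinitrogen from a 3,6-dihydropyridazine to a diene. C2 carries a para-chlorophenyl group and one hydrogen and is the one stereocentre of `Clc1ccc([C@@H:2]2[CH:3]=[CH:7][CH2:9][N:1]=[N:8]2)cc1`; it is bonded to N8 and to the alkene carbon C3. C9 is a methylene carbon, bonded to N1 and to the alkene carbon C7. The reactant is a six-membered ring of four carbons and two nitrogens, with a double bond between N1 and N8 and another between C3 and C7. Two bonds break: C2-N8 and C9-N1. N1-N8 rises to the triple bond of `N#N`. C2-C3 rises to a double bond, C7-C9 rises to a double bond, and C3-C7 drops to a single bond. The other product, `[CH2:9]=[CH:7]/[CH:3]=[CH:2]/c1ccc(Cl)cc1`, is an open-chain diene with the para-chlorophenyl group on C2 and a methylene end at C9, and its C2-C3 double bond is drawn trans. One level serves throughout, B3LYP-D3(BJ)/def2-SVP, and the energies are electronic; a barrier is counted from the reactant at its lowest located minimum; the structures are the gas-phase ones throughout, and a solvent model is laid on them in single-point calculations. This step's barrier is 5.9 kcal/mol in the gas phase and 6.3 kcal/mol in a conductor-like polarizable continuum model of toluene, and the shift is +0.4 kcal/mol. With 345 steps of this class counted, the median of the shifts is +1.0 kcal/mol, and +0.5 kcal/mol to +1.2 kcal/mol is the span of eight in ten; this step is one of the counted; it lies below that span. For a further step that belongs to this class, the class's rule gives that step's barrier in the conductor-like model of toluene as the one in the gas phase plus 1.0 kcal/mol, in most cases within 0.5 kcal/mol, the span's greatest distance from the median; no error of a continuum model is in that margin, only the spread of the shift. For the step at hand, 5.9 kcal/mol plus 1.0 kcal/mol gives 6.9 kcal/mol; in the conductor-like model of toluene the calculation finds 6.3 kcal/mol; the two lie 0.6 kcal/mol apart, outside the margin; without the 1.0 kcal/mol of the rule the gap is 0.4 kcal/mol, the smaller of the two: here the 1.0 kcal/mol takes the estimate further off.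

How often such an estimate holds was counted on some computed cases of the class; for further cases it may hold less often.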